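A forecaster working blind had the drawn structures, the bonds that change, the level, the medium and the question, and it had no number from the calculation. The step as drawn is `CC(=O)C[N:3]1CCCC1.C#C[CH2:7][Br:6]>>C#C[CH2:7][N+:3]1(CC(C)=O)CCCC1.[Br-:6]`. The step drawn here, read from left to right, is a Menshutkin reaction (an amine with an alkyl halide). Partner A is `CC(=O)C[N:3]1CCCC1`, which bears N3, and partner B is `C#C[CH2:7][Br:6]`, which bears Br6 and C7. Partner A contains a five-membered ring. The ring nitrogen N3 bears two ring carbons and a methylene group, and that methylene leads to a ketone. C7 is a methylene carbon set between the alkyne and Br6. On the right of the arrow N3 bears a formal positive charge and Br6 stands alone as bromide. N3-C7 forms and C7-Br6 breaks.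

The forecaster reasoned that a cyclic tertiary amine would be a good donor. The forecaster thought that the ketone arm would withdraw density and slightly lower the nucleophilicity of N3. The forecaster argued that the alkyne beside C7 should lower the barrier compared with a simple primary alkyl bromide. Bromide was thought to be a good leaving group. The forecaster concluded with a single figure for the barrier. The forecaster expected C7-Br6 to be stretched at the transition state and N3-C7 to be still long there. The forecaster reasoned that two neutral partners would build charge that would be only partly stabilised. It concluded that bond breaking should be reasonably advanced and that the transition state would be central.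

The orbitals of the two partners are the place to start. The calculation places the HOMO of partner A at -5.6 eV at B3LYP-D3(BJ)/ma-def2-SVP (with p functions on hydrogen), and it places the LUMO of partner B at -1.5 eV at B3LYP-D3(BJ)/ma-def2-SVP (with p functions on hydrogen). The gap from the HOMO of partner A to the LUMO of partner B at B3LYP-D3(BJ)/ma-def2-SVP (with p functions on hydrogen), 4.0 eV, is smaller than the gap from the HOMO of partner B to the LUMO of partner A at B3LYP-D3(BJ)/ma-def2-SVP (with p functions on hydrogen), 7.0 eV. Along the reaction coordinate, the path runs in one stage. Unless something else is named, an energy here is an electronic energy at ωB97M-V/def2-TZVP on geometries from B3LYP-D3(BJ)/ma-def2-SVP (with p functions on hydrogen) in a conductor-like polarizable continuum model of acetonitrile, and a barrier is counted from the separated molecules; the geometries were optimised in that medium too. Comparing the two sides of the arrow, the calculation arrives at a reaction energy in electronic energy between the separate, relaxed molecules of the two sides at ωB97M-V/def2-TZVP//B3LYP-D3(BJ)/ma-def2-SVP (with p functions on hydrogen) in a conductor-like polarizable continuum model of acetonitrile that comes to -20.9 kcal/mol. The surrounding medium comes next. Going from the gas phase to a conductor-like polarizable continuum model of acetonitrile at B3LYP-D3(BJ)/ma-def2-SVP (with p functions on hydrogen), both on the geometries optimised in a conductor-like polarizable continuum model of acetonitrile, in electronic energy, lowers the barrier, counted from the separated molecules, by 5.9 kcal/mol. How high is the saddle point itself? The barrier in electronic energy above the separated molecules in a conductor-like polarizable continuum model of acetonitrile, always with the saddle point and the minima on both sides as optimised at B3LYP-D3(BJ)/ma-def2-SVP (with p functions on hydrogen), comes to 3.2 kcal/mol at B3LYP-D3(BJ)/ma-def2-SVP (with p functions on hydrogen), 4.6 kcal/mol at B3LYP-D3(BJ)/def2-TZVP, 8.3 kcal/mol at PBE0-D3(BJ)/def2-TZVP, 11.6 kcal/mol at ωB97X-D/def2-TZVP and 11.8 kcal/mol at ωB97M-V/def2-TZVP. The blind forecast of 16.0 kcal/mol for the barrier in electronic energy above the separated molecules at ωB97M-V/def2-TZVP//B3LYP-D3(BJ)/ma-def2-SVP (with p functions on hydrogen) in a conductor-like polarizable continuum model of acetonitrile was 4.2 kcal/mol too high.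

The geometry of the saddle point comes next. Partner B begins with a C7-Br6 distance of 2.01 Å at the reactant end of the path, and the optimised saddle point has a C7-Br6 distance of 2.45 Å at the transition state. The forecast of 2.45 Å for C7-Br6 was exactly right, which counts as a hit. The product carries an N3-C7 distance of 1.53 Å at the product end of the path, whereas the saddle point carries an N3-C7 distance of 2.36 Å at the transition state. On the forming bond, the forecast of 2.15 Å for N3-C7 was 0.21 Å too short. The three reacting atoms define an angle N3-C7-Br6 of 165° at the transition state.

Charges and bond orders describe the same structure in another way. By bond order is meant the Wiberg bond order in the IAO basis, by charge the IAO charge, at B3LYP-D3(BJ)/ma-def2-SVP (with p functions on hydrogen). The path opens with a charge of -0.13 e on Br6 at the reactant end of the path and reaches a charge of -0.55 e on Br6 at the transition state. Between the partners, partner A has given up 0.28 e of charge at the transition state. The saddle point has N3-C7 with a bond order of 0.25 at the transition state and C7-Br6 with a bond order of 0.49. N3-C7 has made 26% of its change in bond order, and C7-Br6 has made 47% of its change in bond order. On average the two forming and breaking bonds stand at 37% of their change in bond order. As for the look of the saddle point, the blind forecast that the transition state would be central does not hold: this is an early transition state.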